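The forecaster could see the structures, the bonds that change, the level and the medium. It could see no number of the calculation. I start from the same place. The reaction as drawn is `CC(=O)[N-:3]/[N+:5](C)=[N:7]/C.c1csc([C:6]#[CH:1])c1>>CC(=O)[N:3]1[N:5](C)[N:7](C)[C:6](c2cccs2)=[CH:1]1`. The step drawn here, read from left to right, is a 1,3-dipolar cycloaddition of an azimine to an alkyne. Partner A is `C/[N:7]=[N+:5](\C)[N-:3]C(C)=O`, which bears N3, N5 and N7, and partner B is `[CH:1]#[C:6]c1cccs1`, which bears C1 and C6.

I read the drawing atom by atom. N3 carries the acetyl group and a formal negative charge. N5 stands between the other two nitrogens, with a methyl group and a formal positive charge. N7 carries the other methyl group. C1 is the terminal alkyne carbon. C6 carries the thienyl ring. Two bonds form: N7-C6 and N3-C1. A five-membered ring closes, and it holds N3, N5, N7, C6 and C1.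

Now the forecaster's line. The forecaster reasoned that the acetyl group would temper the charge on N3 and leave it nucleophilic. It reasoned that N3 should attack C1, the more electrophilic end of the alkyne. The forecaster thought the thienyl ring would push electron density toward C6. It expected N3-C1 to be the shorter bond at the transition state and N7-C6 the longer one.

The forecaster expected a reactive dipole, with its anionic nitrogen next to a cationic centre. It expected the frontier gap with the alkyne to help. It also expected a cost for distorting the alkyne and the dipole. From those it guessed one figure for the climb above the complex of the partners. Both forming bonds should be long against their final single-bond values. The forecaster concluded that the transition state would be early.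

I turn to the calculation. The path runs in one stage. The saddle point has a single imaginary frequency of 353i cm-1. I take the forming bonds one at a time. The optimised structure has an N7-C6 distance of 2.29 Å at the transition state. The forecast of 2.35 Å for N7-C6 came out 0.06 Å too long, which counts as a hit. At the acylated nitrogen I find an N3-C1 distance of 2.05 Å. The forecast of 2.15 Å for N3-C1 came out 0.10 Å too long, which counts as a hit. I check the other end of the path. The product end has an N7-C6 distance of 1.44 Å at the product end of the path and an N3-C1 distance of 1.40 Å.

Back to the saddle point. For how far each bond has come, the bond orders are of Wiberg's kind, in the IAO basis and the charges are IAO charges, at B3LYP-D3(BJ)/def2-SVP. The forming bonds stand at a bond order of 0.26 for N7-C6 at the transition state and a bond order of 0.38 for N3-C1. The remaining ring bonds show a bond order of 2.40 for C6-C1, a bond order of 1.39 for N7-N5 and a bond order of 1.21 for N5-N3. N7-C6 has made 26% of its change in bond order, and N3-C1 has made 35% of its change in bond order. On average the two forming bonds stand at 30% of their change in bond order. Where does that put the saddle point on the path? The blind forecast that the transition state would be early holds: this is an early transition state. I note the charge flow too. Partner A has given up 0.07 e of charge at the transition state, and partner B has taken up 0.07 e of charge at the transition state.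

Energies come last. For these, the level is ωB97M-V/def2-TZVP//B3LYP-D3(BJ)/def2-SVP in the gas phase and the energies are given in electronic energy, unless something else is named; a barrier is counted from the complex of the two partners. Across the whole step I get a reaction energy of -55.3 kcal/mol in electronic energy between the minima at the two ends of the path at ωB97M-V/def2-TZVP//B3LYP-D3(BJ)/def2-SVP in the gas phase. What does it cost to distort the partners? The electronic distortion energy of partner A at B3LYP-D3(BJ)/def2-SVP in the gas phase, 10.1 kcal/mol, and that of partner B, 9.9 kcal/mol, are about the same. Against that cost stands an electronic interaction energy of -14.9 kcal/mol between the two distorted partners at the transition state at B3LYP-D3(BJ)/def2-SVP in the gas phase. Now the height itself. Keeping the structures of the saddle point and of the minima on both sides as B3LYP-D3(BJ)/def2-SVP gave them, the barrier in electronic energy above the complex of the two partners in the gas phase is 16.9 kcal/mol at B3LYP-D3(BJ)/def2-SVP, 16.4 kcal/mol at B3LYP-D3(BJ)/6-31G(d), 20.4 kcal/mol at M06-2X/def2-TZVP, 21.0 kcal/mol at ωB97X-D/6-311+G(d,p) and 19.8 kcal/mol at ωB97M-V/def2-TZVP. The blind forecast of 17.0 kcal/mol for the barrier in electronic energy above the complex of the two partners at ωB97M-V/def2-TZVP//B3LYP-D3(BJ)/def2-SVP in the gas phase came out 2.8 kcal/mol too low.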